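`N#CC[C@@H:8]1[CH2:5][C@H:6]2[CH:2]=[CH:4][C@@H:3]1[CH:9]=[CH:1]2>>N#CC[CH:8]=[CH2:5].[cH:6]1[cH:2][cH:4][cH:3][cH:9][cH:1]1`

`CC(C)C[C@H:8]1[CH2:5][C@@H:6]2[CH:2]=[CH:4][C@H:3]1[CH:9]=[CH:1]2>>CC(C)C[CH:8]=[CH2:5].[cH:6]1[cH:2][cH:4][cH:3][cH:9][cH:1]1`

Read from left to right, both reactions drawn here are of one class: each is a retro-Diels-Alder loss of an alkene from a bicyclooctadiene to an arene.

What stays the same in both reactions is the reacting skeleton. Each reactant is a bicyclooctadiene with C3 and C6 as its bridgeheads. Three bridges join these two atoms: C2-C4 and C9-C1, each drawn as a double bond, and a saturated bridge of C8 and C5, in which C5 is a methylene carbon. In the cyanomethyl member and the isobutyl member alike, C6-C5 and C3-C8 break, and no new bond between separate atoms forms as drawn. The saturated bridge thereby leaves the skeleton, and C8-C5 rises to a double bond. C6-C2, C6-C1, C4-C3 and C3-C9 gain double-bond character, and the six atoms C1, C2, C3, C4, C6 and C9 end as the ring of benzene, a product common to both reactions. The one group that is changed stands on C8: a cyanomethyl group in the cyanomethyl member, an isobutyl group in the isobutyl member. C8 is itself a reacting atom, one end of the breaking C3-C8 bond, and the bonds inside the group stay as drawn. The other product is the alkene of C8 and C5, with a methylene end at C5 and the group on C8.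

Gaps of 1.0 kcal/mol or less are left uncalled; electronic energy and the gas phase apply to every barrier here; the geometries come from B3LYP-D3(BJ)/def2-SVP for both levels; a barrier means, for both members, the height above the reactant at its lowest located minimum. At B3LYP/def2-SVP the calculation gives 29.9 kcal/mol for the cyanomethyl member and 28.8 kcal/mol for the isobutyl member: the isobutyl member has the lower barrier, by 1.1 kcal/mol. The cyanomethyl member comes to a barrier of 28.6 kcal/mol at B3LYP-D3(BJ)/def2-SVP, the isobutyl member to one of 28.3 kcal/mol, a gap of 0.3 kcal/mol: too close to call. Between B3LYP/def2-SVP and B3LYP-D3(BJ)/def2-SVP the two barriers move by -1.3 kcal/mol (the cyanomethyl member) and -0.5 kcal/mol (the isobutyl member): the gap (the isobutyl member's barrier less the cyanomethyl member's) goes from -1.1 kcal/mol to -0.3 kcal/mol and so moves by 0.8 kcal/mol. For the 130 pairs counted in this class, which 110 reactions make up, by size, the median move is 1.1 kcal/mol for a barrier and 0.1 kcal/mol for a gap, and eight gaps of ten move by 0.3 kcal/mol or less; the order that is called at B3LYP/def2-SVP, in 63 pairs, stands at B3LYP-D3(BJ)/def2-SVP in 61, is turned round in none and is too close to call in 2; this pair is among those counted. When a further pair of the class is taken up, the gap at B3LYP-D3(BJ)/def2-SVP is usually found within 0.3 kcal/mol of the gap at B3LYP/def2-SVP; a barrier by itself moves by 1.1 kcal/mol in the median, at least twice as far as a gap (0.1 kcal/mol); none of these numbers says how accurate either level is. The gap of this pair moves by 0.8 kcal/mol, which lies beyond the 0.3 kcal/mol that covers eight cases of ten; the order of the two is called at B3LYP/def2-SVP and too close to call at B3LYP-D3(BJ)/def2-SVP.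

How often such an estimate holds was counted on some computed cases of the class; for further cases it may hold less often.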